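What could the forecaster see? The two drawn molecules, the list of bonds that change, the method and the medium. It saw no energy, no length, no bond order. I start from the same place.

The reaction is `C[C:4](C)(C)[N:1]=O.N[OH:2]>>C[CH:4](C)C.N[O:2][N:1]=O`. I name the players: partner A is `N[OH:2]`, which bears O2 and H2, and partner B is `C[C:4](C)(C)[N:1]=O`, which bears N1 and C4. I read the drawing. C4 carries three methyl groups and the nitroso nitrogen N1. O2 carries H2 and an amino group. C4-H2 forms. N1-O2 forms. O2-H2 breaks. C4-N1 breaks. So the hydrogen goes to the carbon and the oxygen goes to the nitrogen. The four reacting atoms close a ring of four atoms at the transition state.

Now the forecast. The forecaster reasoned that a four-membered exchange of this kind should be costly. It thought the orbital overlap would be poor, because the hydrogen would have to travel almost at a right angle to the bond being cut. It argued that the three methyl groups should help the carbon as the nitrogen leaves. It reasoned that the nitroso group should come off a tertiary centre with some ease. It thought the oxygen would be nucleophilic enough toward the nitroso nitrogen. Even with these helps it expected a high barrier. The forecaster judged that the bonds made would not quite repay the bonds spent, and it concluded that the saddle point should lie late. It pictured a new bond to hydrogen that would already be fairly short. It expected the new bond between nitrogen and oxygen to be substantially made yet still stretched.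

I take the geometry before anything else. I begin with the hydrogen on its way to carbon. The optimised saddle point has C4-H2 measuring 1.40 Å at the transition state. The forecast of 1.35 Å for C4-H2 was 0.05 Å too short, which counts as a hit. Next I look across the ring, where I find N1-O2 measuring 2.05 Å. For this contact, the forecast of 1.80 Å for N1-O2 was 0.25 Å too short. The two bonds being given up stand at O2-H2 measuring 1.29 Å and C4-N1 measuring 2.31 Å.

Which atoms move at the top? The structure has a single imaginary frequency of 1868i cm-1. In that motion O2-H2 makes up 51% of the stretching of the four forming and breaking bonds in the imaginary mode, and C4-H2 makes up 49% of the stretching of the four forming and breaking bonds in the imaginary mode.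

How far has each bond come? A convention is needed here: by bond order is meant the Wiberg bond order in the IAO basis, by charge the IAO charge, at B3LYP-D3(BJ)/def2-SVP. On the breaking side, C4-N1 has made 67% of its change in bond order at the transition state, and O2-H2 has made 59% of its change in bond order. On the forming side, C4-H2 has made 40% of its change in bond order, and N1-O2 has made 39% of its change in bond order. I take the mean: on average the four forming and breaking bonds stand at 51% of their change in bond order. Where that puts the saddle point on the path: the blind forecast that the transition state would be late does not hold: this is a central transition state.

Only the height is left. I fix the bookkeeping before any energy: barriers are counted from the complex of the two partners; unless something else is named they are given in electronic energy, in the gas phase, at ωB97M-V/def2-TZVP//B3LYP-D3(BJ)/def2-SVP. The cost of bending each partner comes next, and here the 33.0 kcal/mol of electronic energy to distort partner A, the 35.7 kcal/mol of electronic energy to distort partner B and the electronic interaction energy of -22.0 kcal/mol between them add up to the barrier of 46.7 kcal/mol in electronic energy above the separated molecules at B3LYP-D3(BJ)/def2-SVP in the gas phase. Then the climb from the complex, which the calculation sets as a 67.6 kcal/mol barrier in electronic energy above the complex of the two partners at ωB97M-V/def2-TZVP//B3LYP-D3(BJ)/def2-SVP in the gas phase. Against that figure, the blind forecast of 47.0 kcal/mol for the barrier in electronic energy above the complex of the two partners at ωB97M-V/def2-TZVP//B3LYP-D3(BJ)/def2-SVP in the gas phase was 20.6 kcal/mol too low.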